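`CC[C:8](C)=[N+:6]=[N-:7].COC(=O)C[C:9]#[CH:1]`

The carbon C8 of `CC[C:8](C)=[N+:6]=[N-:7]` carries a methyl group and an ethyl group, and it is joined to N6, with N7 at the end of the chain. In `COC(=O)C[C:9]#[CH:1]` the end carbon C1 of the alkyne bears a hydrogen, and its neighbour C9 bears a methylene group that leads on to a methyl ester. Putting the two together gives this step: `CC[C:8](C)=[N+:6]=[N-:7].COC(=O)C[C:9]#[CH:1]>>CC[C@@:8]1(C)[N:6]=[N:7][C:9](CC(=O)OC)=[CH:1]1`. As drawn, from left to right, this step is a 1,3-dipolar cycloaddition of a diazo compound to an alkyne. Two bonds form, C8-C1 and N7-C9. C8-N6 drops to a single bond, and C1-C9 drops to a double bond. The drawn product is a five-membered ring of C8, N6, N7, C9 and C1, with the methyl and ethyl groups both on C8 and the ester arm on C9.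

Anyone planning to make this ring wants two numbers: the cost of getting over the top and the energy that comes back. The saddle point and the minima on both sides were optimised at B3LYP-D3(BJ)/def2-SVP. Every other level here is a single point on those structures. How high is the barrier? By how much does its value differ from level to level, and what becomes of the reaction energy?

For the figures that come next, unless something else is named, barriers are counted from the separated molecules and given in electronic energy, in the gas phase, at B3LYP-D3(BJ)/def2-SVP. The starting value is an 8.7 kcal/mol barrier at B3LYP-D3(BJ)/def2-SVP in the gas phase, in electronic energy, above the separated molecules. For the whole step the calculation gives a -59.3 kcal/mol reaction energy at B3LYP-D3(BJ)/def2-SVP in the gas phase, in electronic energy, between the separate, relaxed molecules of the two sides.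

Now one functional after another, beginning with an 8.2 kcal/mol barrier at PBE0-D3(BJ)/def2-SVP//B3LYP-D3(BJ)/def2-SVP in the gas phase, in electronic energy, above the separated molecules. Beside that barrier stands a -67.7 kcal/mol reaction energy at PBE0-D3(BJ)/def2-SVP//B3LYP-D3(BJ)/def2-SVP in the gas phase, in electronic energy, between the separate, relaxed molecules of the two sides. Put as a shift, going from B3LYP-D3(BJ)/def2-SVP to PBE0-D3(BJ)/def2-SVP//B3LYP-D3(BJ)/def2-SVP, in electronic energy in the gas phase, moves the barrier, counted from the separated molecules, by 0.5 kcal/mol: the two values count as about the same.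

The basis set changes next, which brings a 9.5 kcal/mol barrier at PBE0-D3(BJ)/def2-TZVP//B3LYP-D3(BJ)/def2-SVP in the gas phase, in electronic energy, above the separated molecules. The step as a whole comes out with a -63.9 kcal/mol reaction energy at PBE0-D3(BJ)/def2-TZVP//B3LYP-D3(BJ)/def2-SVP in the gas phase, in electronic energy, between the separate, relaxed molecules of the two sides. As a shift, going from B3LYP-D3(BJ)/def2-SVP to PBE0-D3(BJ)/def2-TZVP//B3LYP-D3(BJ)/def2-SVP, in electronic energy in the gas phase, moves the barrier, counted from the separated molecules, by 0.8 kcal/mol: the two values count as about the same.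

Then there is a 10.6 kcal/mol barrier at M06-2X/6-31G(d)//B3LYP-D3(BJ)/def2-SVP in the gas phase, in electronic energy, above the separated molecules. The ring product there lies at a -64.6 kcal/mol reaction energy at M06-2X/6-31G(d)//B3LYP-D3(BJ)/def2-SVP in the gas phase, in electronic energy, between the separate, relaxed molecules of the two sides. For this pair of levels, going from B3LYP-D3(BJ)/def2-SVP to M06-2X/6-31G(d)//B3LYP-D3(BJ)/def2-SVP, in electronic energy in the gas phase, raises the barrier, counted from the separated molecules, by 1.9 kcal/mol.

Another level on the list offers an 11.5 kcal/mol barrier at ωB97M-V/def2-TZVP//B3LYP-D3(BJ)/def2-SVP in the gas phase, in electronic energy, above the separated molecules. With it comes a -62.5 kcal/mol reaction energy at ωB97M-V/def2-TZVP//B3LYP-D3(BJ)/def2-SVP in the gas phase, in electronic energy, between the separate, relaxed molecules of the two sides. Against the starting value, going from B3LYP-D3(BJ)/def2-SVP to ωB97M-V/def2-TZVP//B3LYP-D3(BJ)/def2-SVP, in electronic energy in the gas phase, raises the barrier, counted from the separated molecules, by 2.8 kcal/mol.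

The final level offers an 11.7 kcal/mol barrier at ωB97X-D/6-311+G(d,p)//B3LYP-D3(BJ)/def2-SVP in the gas phase, in electronic energy, above the separated molecules. Its figure for the whole step is a -62.7 kcal/mol reaction energy at ωB97X-D/6-311+G(d,p)//B3LYP-D3(BJ)/def2-SVP in the gas phase, in electronic energy, between the separate, relaxed molecules of the two sides. Against the starting value once again, going from B3LYP-D3(BJ)/def2-SVP to ωB97X-D/6-311+G(d,p)//B3LYP-D3(BJ)/def2-SVP, in electronic energy in the gas phase, raises the barrier, counted from the separated molecules, by 3.0 kcal/mol.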